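`c1[cH:3][c:4](c(cc1)[O:7]CCCC(=O)O)[NH:1][C:8](/[CH:5]=C(/c1cc2ccn(c2cc1)C)C)=[O:2]`

A carbonyl and a vinyl group meet at C8. H1 and an aryl ring meet at N1. I read the neighbours one by one. C8 holds O2 and the vinyl carbon C5. N1 holds H1 and the ring carbon C4. The ring carbon beside C4 holds O7, an ether oxygen, and from O7 a chain runs out to a carboxylic acid. C3 is the ring carbon on the other side of C4, with its hydrogen. C5 carries a double bond to a carbon bearing a methyl group and an indole, and that indole has a methyl group on its nitrogen.

`c1[cH:3][c:4](c(cc1)[O:7]CCCC(=O)O)[NH:1][C:8](/[CH:5]=C(/c1cc2ccn(c2cc1)C)C)=[O:2]`

Which bond moves? C8-N1 is the one. What happens here is a turn around the carbon-nitrogen bond of an N-aryl amide. Start and end carry the same bonds. A neural network potential named OrbMol v2 supplied both geometries and energies. In the form it leaves H1 stands on the side of O2, and in the form it reaches C4 does.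

The forecaster saw a note on the starting form, the drawing and the kind of step, and no number. It read the start as the less favoured cis-type amide, with the aryl ring pushed out of the amide plane by the alkene-bearing side and partly cut off from the nitrogen lone pair. In the end form it pictured the ring lying nearly flat, with a weak contact from the hydrogen on C3 to O2 and a better fit for the contact between H1 and O7, and it placed the end below the start. At the saddle point it saw the lone pair leaving the carbonyl system and the nitrogen pyramidalizing. It began from the cost of turning a simple secondary amide and cut that down, since the aryl group already competes for the lone pair, the conjugated alkene makes the carbonyl a poorer acceptor, and strain lifts the start. With resonance lost, it took C8-N1 to stretch almost to a single bond between a trigonal carbon and an aryl-bearing nitrogen.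

Time for the calculation. Energies come first. Counting starts at the starting minimum, in gas-phase electronic energy, if nothing else is said. The path crosses a saddle point 13.2 kcal/mol above the start in electronic energy. The path was traced from a single initial conformer. The guess for the barrier in electronic energy, 13.0 kcal/mol, came out 0.2 kcal/mol too low. The same crossing carries a barrier of 13.4 kcal/mol in free energy (298 K, one atmosphere, low modes after Grimme). The second minimum sits 1.2 kcal/mol below the first in electronic energy. For end minus start in electronic energy the guess stood at -4.0 kcal/mol, 2.8 kcal/mol too low. In free energy at 298 K the end lies at -1.2 kcal/mol against the start. I also write down a return barrier of 14.4 kcal/mol in electronic energy. A word on the numbers. OrbMol v2 aims to copy ωB97M-V/def2-TZVPD.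

Next I go through the geometry, step by step. C8-N1 is 1.38 Å in the form it leaves, 1.46 Å at the saddle point and 1.37 Å in the form it reaches. The guess for the axis at the transition state, 1.44 Å, ended up 0.02 Å too short. C8-C5 goes from 1.48 Å through 1.46 Å at the saddle to 1.48 Å. In the form it leaves the angle sum at N1 is 360°, at the transition state about 325°, in the form it reaches 360°. I want the torsions now. At the transition state H1 and C4 straddle the carbonyl plane and lean toward O2. The torsion angle O2-C8-N1-H1 moves from about 10° in the form it leaves to 63° at the saddle point and to about -175° in the form it reaches. At the transition state the torsion O2-C8-N1-C4 comes to -55°; it is about -175° in the form it leaves and about 5° in the form it reaches. What does the aryl ring do? N1-C4 turns as well on the way. The twist about N1-C4 (zero when flat) is about 40° in the form it leaves, about 75° at the saddle and about 60° in the form it reaches. In this end form the ring is turned further from flat than the forecaster pictured. What about the ether oxygen? At the saddle point the contact H1···O7 reads 2.2 Å; it is 2.4 Å in the form it leaves and 3.4 Å in the form it reaches. The guess of a better fit for that contact did not hold in this end form. One last note for my page. Just one of the two ways over the top was followed.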